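What is "the barrier" of the step `[CH:9]#[N+:3][O-:2].Fc1ccc([CH:4]=[O:6])cc1>>Fc1ccc([C@@H:4]2[O:2][N:3]=[CH:9][O:6]2)cc1`, when one saddle point can be quoted as several different numbers, all correct?

The reacting atoms form a ring of five atoms: C9, N3, O2, C4 and O6. In `[CH:9]#[N+:3][O-:2]` the chain C9, N3, O2 is open, with a positive charge on N3 and a negative charge on O2; in `[O:6]=[CH:4]c1ccc(F)cc1` a double bond joins C4 and O6. Two bonds form, C9-O6 and O2-C4, and O6-C4 drops to a single bond. C9-N3 is drawn triple on the left and double on the right. The step drawn here, read from left to right, is a 1,3-dipolar cycloaddition of a nitrile oxide to a carbonyl group.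

How high does the saddle point stand above the separated molecules? What becomes of that height when the kind of energy is exchanged, and when the level of theory is exchanged? Where does the step end?

The level is ωB97M-V/def2-TZVP//B3LYP-D3(BJ)/def2-SVP in the gas phase, the energies are given in electronic energy and a barrier is counted from the separated molecules, unless something else is named. For this saddle point the calculation gives a 16.1 kcal/mol barrier above the separated molecules, in electronic energy at ωB97M-V/def2-TZVP//B3LYP-D3(BJ)/def2-SVP in the gas phase.

The walk through the kinds of energy starts at this bare electronic energy and takes up zero-point energy next. The saddle point now carries a 17.5 kcal/mol barrier above the separated molecules, in electronic energy with zero-point energy at ωB97M-V/def2-TZVP//B3LYP-D3(BJ)/def2-SVP in the gas phase.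

Enthalpy is the next kind. The enthalpy of activation is the difference in enthalpy between the saddle point and the separated molecules. Its value is a 16.6 kcal/mol barrier above the separated molecules, in enthalpy at ωB97M-V/def2-TZVP//B3LYP-D3(BJ)/def2-SVP in the gas phase.

Free energy comes next, with harmonic vibrations to begin with. Here the calculation arrives at a 28.2 kcal/mol barrier above the separated molecules, in free energy (harmonic, 1 atm) at ωB97M-V/def2-TZVP//B3LYP-D3(BJ)/def2-SVP in the gas phase.

The low modes are the next setting to change. That treatment brings a 28.9 kcal/mol barrier above the separated molecules, in free energy (low modes after Grimme, 1 atm) at ωB97M-V/def2-TZVP//B3LYP-D3(BJ)/def2-SVP in the gas phase.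

The standard state remains. Two values belong to the other standard state: a 26.3 kcal/mol barrier above the separated molecules, in free energy (harmonic, 1 M) at ωB97M-V/def2-TZVP//B3LYP-D3(BJ)/def2-SVP in the gas phase, and a 27.0 kcal/mol barrier above the separated molecules, in free energy (low modes after Grimme, 1 M) at ωB97M-V/def2-TZVP//B3LYP-D3(BJ)/def2-SVP in the gas phase.

Now the kind of energy stays electronic, the geometries stay fixed, and the method changes. One set of structures, the saddle point and the minima on both sides as optimised at B3LYP-D3(BJ)/def2-SVP, gives a barrier in electronic energy above the separated molecules in the gas phase of 13.6 kcal/mol at B3LYP-D3(BJ)/def2-SVP, 11.4 kcal/mol at B3LYP-D3(BJ)/6-31G(d), 18.8 kcal/mol at M06-2X/def2-TZVP, 13.9 kcal/mol at PBE0-D3(BJ)/def2-SVP and 16.1 kcal/mol at ωB97M-V/def2-TZVP.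

One of these single points can then be set against the level of the geometries. With B3LYP-D3(BJ)/def2-SVP as the reference, M06-2X/def2-TZVP//B3LYP-D3(BJ)/def2-SVP gives a barrier, counted from the separated molecules, that is 5.2 kcal/mol higher, in electronic energy in the gas phase.

Continuum media are the last setting to change, and two solvents remain. For the one solvent, at B3LYP-D3(BJ)/def2-SVP, in electronic energy, the SMD (solvation model based on density) continuum model of acetonitrile in place of the gas phase raises the barrier, counted from the separated molecules, by 1.6 kcal/mol. For the other solvent, at B3LYP-D3(BJ)/def2-SVP, in electronic energy, the SMD (solvation model based on density) continuum model of toluene in place of the gas phase raises the barrier, counted from the separated molecules, by 1.3 kcal/mol.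

The step leads to `Fc1ccc([C@H]2OC=NO2)cc1`. The path has a reaction energy of -21.6 kcal/mol between the minima at the two ends of the path, in electronic energy at B3LYP-D3(BJ)/def2-SVP in the gas phase. It also has a reaction energy of -30.8 kcal/mol between the minima at the two ends of the path, in electronic energy at ωB97M-V/def2-TZVP//B3LYP-D3(BJ)/def2-SVP in the gas phase.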